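`C/[N:8]=[CH:7]/[CH:2]=[C:4](/c1ccncc1)[CH3:1]`

A methyl group sits on the imine nitrogen N8, and C4 at the other end of the azadiene bears another methyl group, C1, beside a pyridine ring joined through the ring carbon opposite its nitrogen: `C/[N:8]=[CH:7]/[CH:2]=[C:4](/c1ccncc1)[CH3:1]>>C[NH:8]/[CH:7]=[CH:2]\[C:4](c1ccncc1)=[CH2:1]`.

The step drawn here, read from left to right, is a [1,5] sigmatropic shift of hydrogen from a methyl group, cis to the imine carbon and facing the lone pair of nitrogen, to the nitrogen of a 1-azadiene, giving a dienamine.

The reactant `C/[N:8]=[CH:7]/[CH:2]=[C:4](\[CH3:1])c1ccncc1` is built on the chain N8, C7, C2, C4, with double bonds C7-N8 and C4-C2 joined through the single bond C2-C7. C7 and C2 each bear one hydrogen, N8 bears none, and H1 is one of the three hydrogens on C1. Two bonds to H1 change: H1-C1 breaks and H1-N8 forms. Within the chain, C7-N8 and C4-C2 each drop to a single bond, while C2-C7 and C1-C4 each rise to a double bond. The product `[CH2:1]=[C:4](/[CH:2]=[CH:7]\[NH:8]C)c1ccncc1` is a dienamine in which N8 now bears the former H1 beside its methyl group and C7, and C1 is a methylene end with two hydrogens. The new C2-C7 double bond is drawn with N8 and C4 cis to each other.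

Barriers from the reactant at its lowest located minimum, in electronic energy, in the gas phase, on geometries optimised at B3LYP-D3(BJ)/def2-SVP. Between B3LYP-D3(BJ)/def2-SVP and ωB97M-V/def2-TZVP this step's barrier moves by +4.0 kcal/mol: from 26.8 kcal/mol to 30.8 kcal/mol. The median move among 193 steps of its class computed alike is +4.1 kcal/mol; eight of ten moves range from +3.4 kcal/mol to +4.7 kcal/mol: this step lies inside that span. Take what B3LYP-D3(BJ)/def2-SVP gives for the barrier of a next step computed alike, add the class's median, and the result estimates the ωB97M-V/def2-TZVP barrier within an allowance of 0.7 kcal/mol: of the steps counted, eight of ten or more bear that out. If nothing is added, this step's barrier at B3LYP-D3(BJ)/def2-SVP is 4.0 kcal/mol off the one at ωB97M-V/def2-TZVP; after the median is added the sum, 30.9 kcal/mol, stands 0.1 kcal/mol away, within the allowance. This step is itself among the 193 steps counted.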